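The groups at the reacting atoms can be read off the reaction as drawn, `C[N:8]=[N+:5]=[N-:2].CC[C:6](C(=O)OC)=[CH2:7]>>CC[C@@:6]1(C(=O)OC)[N:2]=[N:5][N:8](C)[CH2:7]1`. In the molecule on the left, a methyl group sits on N8, at one end of the chain of three nitrogens N8, N5 and N2. N5 and N2 carry no group, and the formal charges stand as plus on N5 and minus on N2. The molecule beside it has a carbon-carbon double bond between C6 and C7. C6 bears an ethyl group and a methyl ester group, whose carbonyl carbon is bonded directly to C6. C7 is a methylene end with two hydrogens and no other group. The step drawn here, read from left to right, is a 1,3-dipolar cycloaddition of an azide to an alkene.

Two new bonds link the molecules in the same step: N8-C7 forms and N2-C6 forms. The nitrogen that carries the methyl group thus bonds to the methylene end, while the terminal nitrogen N2 bonds to the carbon that carries the ethyl and ester groups. N8-N5 drops to a single bond, and C7-C6 drops to a single bond. N5-N2 is drawn as a double bond on both sides of the arrow, and the product has no formal charges. No bond is drawn as broken, and every atom of both molecules stays in the product.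

The product is a five-membered ring running C6, N2, N5, N8, C7 and back to C6, with three nitrogens in a row and two carbons. N2 goes from one neighbour to two, and N8 goes from two neighbours to three. C6 and C7 each go from three neighbours to four. C6 has no hydrogen in either structure, and C7 has two in both. In the product C6 carries four different neighbours, N2, C7, the ethyl group and the ester group, and it is drawn as a single configuration. The ethyl group, the ester group and the methyl group on N8 have no bond among those that change. At the saddle point the reacting atoms form a ring of five atoms, with the ester carbonyl group s-cis to the reacting C6-C7 double bond.

Counted from the complex of the two partners, the energies are electronic, at B3LYP-D3(BJ)/def2-SVP in the gas phase; how far a bond has come is measured by the share made of its change in Wiberg bond order from end to end of the path. This step's barrier is 17.8 kcal/mol and its reaction energy -19.4 kcal/mol. The saddle point in numbers: N8-C7 2.04 Å (bond order 0.39) and N2-C6 2.28 Å (bond order 0.28). At the saddle point the two forming bonds have come 35% of their way on the mean; its class, 434 steps computed alike, has a median of 35%, with eight of ten from 26% to 39%: this step lies inside that span. These steps split at their median reaction energy, -21.0 kcal/mol: the more downhill half has its saddle points at a median of 34%, the other half at 37%: in this class the bonds have come less far at the saddle points of the more downhill steps; this step is of the less downhill half. Its class beside two others computed alike, in the order of their median reaction energies; each gives that median and the median of how far the bonds have come at the saddle points: 166 steps of the kind a 1,3-dipolar cycloaddition of a nitrile ylide to an alkene: -61.9 kcal/mol, 23%; this step's own class, 434 steps: -21.0 kcal/mol, 35%; 128 steps of the kind a loss of dihydrogen from a five-membered ring (a 1,4-elimination across the ring): +10.1 kcal/mol, 47%. Within 9 points of the median of this step's class: there lie eight of ten or more of its steps, and so much a next step of the class has to allow for; less far the more downhill that next step is. At the more reliable ωB97M-V/def2-TZVP the median reaction energy for the 1,3-dipolar cycloaddition of a nitrile ylide to an alkene would be about -70 kcal/mol in place of -61.9 kcal/mol.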